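`[BH3-:5][NH3+:2].COC[CH:3]=[O:8]`

The one position that varies in this case is the group on C3, the carbonyl carbon of the partner that takes up hydrogen, and five groups are tried there: methoxymethyl, isopropyl, cyclopropyl, hydrogen and methyl. The other partner is the same throughout. It is the boron-nitrogen compound `[BH3-:5][NH3+:2]`, drawn with a formal negative charge on B5 and a formal positive charge on N2. For the methoxymethyl member the step is written `[BH3-:5][NH3+:2].COC[CH:3]=[O:8]>>[BH2:5][NH2:2].COC[CH2:3][OH:8]`, and the atom labels carry over to all five. Each end of the boron-nitrogen partner gives up one hydrogen in the same step: H2 passes from N2 to O8, and H5 passes from B5 to C3. Two bonds form, H2-O8 and H5-C3. Two bonds break, H2-N2 and B5-H5. C3-O8 drops to a single bond. The products as drawn are the uncharged `BN` and an alcohol, for instance `COCCO` from the methoxymethyl member.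

What differs stands directly on C3, the atom that receives H5, and one bond away from O8, the atom that receives H2. As drawn, the members fall into two groups. In the hydrogen member, `[CH2:3]=[O:8]`, C3 bears two hydrogens and no carbon group. In the other four, C3 bears one hydrogen and one carbon of the varied group: `C[CH:3]=[O:8]`, `COC[CH:3]=[O:8]`, `CC(C)[CH:3]=[O:8]` and `[O:8]=[CH:3]C1CC1`. These four part ways at the carbon joined to C3. In the methyl member that carbon carries three hydrogens, in the methoxymethyl member it carries an oxygen, and in the isopropyl and cyclopropyl members it carries two further carbons. The cyclopropyl group is a three-membered ring as drawn, whereas the isopropyl group is an open chain.

Three questions are open. How high is the barrier for each group? What does the transition state look like from member to member? And which other quantity changes along with the barrier?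

For the heights, what follows is electronic energy at ωB97M-V/def2-TZVP on geometries from B3LYP-D3(BJ)/def2-SVP in the gas phase wherever nothing else is named, with each barrier counted from the separated molecules. The lowest barrier in electronic energy above the separated molecules at ωB97M-V/def2-TZVP//B3LYP-D3(BJ)/def2-SVP in the gas phase in the series is 2.0 kcal/mol, for the hydrogen member. Against that, the highest barrier in electronic energy above the separated molecules at ωB97M-V/def2-TZVP//B3LYP-D3(BJ)/def2-SVP in the gas phase in the series is 7.4 kcal/mol, for the cyclopropyl member. The five barriers span a range of 5.4 kcal/mol between the lowest and the highest value of the barrier in electronic energy above the separated molecules at ωB97M-V/def2-TZVP//B3LYP-D3(BJ)/def2-SVP in the gas phase in the series. Two of the remaining members can be set side by side: the barrier in electronic energy above the separated molecules at ωB97M-V/def2-TZVP//B3LYP-D3(BJ)/def2-SVP in the gas phase for the methoxymethyl member, 4.3 kcal/mol, and that for the isopropyl member, 3.6 kcal/mol, are about the same. For the methyl member the calculation has a barrier of 5.2 kcal/mol in electronic energy above the separated molecules at ωB97M-V/def2-TZVP//B3LYP-D3(BJ)/def2-SVP in the gas phase for the methyl member. The second set of electronic energies on the same structures has a range of 6.3 kcal/mol between the lowest and the highest value of the barrier in electronic energy above the separated molecules at B3LYP-D3(BJ)/def2-SVP in the gas phase in the series.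

Next comes the transition state itself, and with it the question of how far the bonds have come. By bond order is meant the Wiberg bond order in the IAO basis, by charge the IAO charge, at B3LYP-D3(BJ)/def2-SVP. The transition state is early in all five members. The four forming and breaking bonds have made 34% of their change in bond order on average at the transition state of the hydrogen member, while the four forming and breaking bonds have made 35% of their change in bond order on average at the transition state of the methoxymethyl member. The four forming and breaking bonds have made 37% of their change in bond order on average at the transition state of the isopropyl member, and the four forming and breaking bonds have made 37% of their change in bond order on average at the transition state of the methyl member. Where does the cyclopropyl member stand? The four forming and breaking bonds have made 38% of their change in bond order on average at the transition state of the cyclopropyl member.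

Behind each average stand four separate bonds, and the two hydrogens may travel at different paces. Which of the changes has come further in the hydrogen member? H5-C3 is further along than H2-O8 at the transition state of the hydrogen member, and at the transition state of the hydrogen member, B5-H5 and H5-C3 are about equally far along. The two bonds at H2 stand as follows: at the transition state of the hydrogen member, H2-O8 and H2-N2 are about equally far along. Turning to two further members, at the transition state of the methoxymethyl member, H2-O8 is less advanced than B5-H5, and at the transition state of the methyl member, H2-O8 is less advanced than B5-H5. The isopropyl and cyclopropyl members come next: at the transition state of the isopropyl member, B5-H5 and H5-C3 are about equally far along, and at the transition state of the cyclopropyl member, B5-H5 and H5-C3 are about equally far along.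

How evenly do the bonds change across the series? The calculation finds a synchronicity of 0.83 at the transition state of the hydrogen member, a synchronicity of 0.87 at the transition state of the methoxymethyl member and a synchronicity of 0.87 at the transition state of the methyl member. Beside these stand a synchronicity of 0.88 at the transition state of the isopropyl member and a synchronicity of 0.88 at the transition state of the cyclopropyl member.

Across what distance does H5 reach C3? The optimised structures have H5-C3 measuring 1.43 Å at the transition state of the hydrogen member, H5-C3 measuring 1.43 Å at the transition state of the methoxymethyl member and H5-C3 measuring 1.42 Å at the transition state of the methyl member. The remaining two members show H5-C3 measuring 1.41 Å at the transition state of the isopropyl member and H5-C3 measuring 1.41 Å at the transition state of the cyclopropyl member.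

The varied group is bonded to C3 itself, and the next quantity to ask about is the charge on that atom. What does C3 carry as H5 arrives? In rising order of the charge on C3 at the transition state: the hydrogen member, 0.07 e; the methoxymethyl member, 0.18 e, and the cyclopropyl member, 0.19 e, and the isopropyl member, 0.19 e, and the methyl member, 0.20 e, about the same.

Now the reaction energies, which compare the two sides of each drawn equation. In rising order of the reaction energy in electronic energy between the separate, relaxed molecules of the two sides at ωB97M-V/def2-TZVP//B3LYP-D3(BJ)/def2-SVP in the gas phase: the hydrogen member, -28.6 kcal/mol, and the methoxymethyl member, -27.8 kcal/mol, about the same; the isopropyl member, -23.0 kcal/mol, and the methyl member, -22.7 kcal/mol, about the same; the cyclopropyl member, -21.0 kcal/mol. Does the reaction energy go along with the barrier here? Among the five members, in every pair that differs in both, the lower barrier in electronic energy above the separated molecules at ωB97M-V/def2-TZVP//B3LYP-D3(BJ)/def2-SVP in the gas phase goes with the lower reaction energy between the separate, relaxed molecules of the two sides; in two further pairs the barrier differs though the reaction energy does not.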